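`COC(=O)[C:7]1=[C:8](C(F)(F)F)[CH2:3][S:6](=O)(=O)[CH2:5]1>>COC(=O)[C:7]([C:8](C(F)(F)F)=[CH2:3])=[CH2:5].O=[S:6]=O`

`COc1ccccc1[C:7]1=[C:8](C(F)(F)F)[CH2:3][S:6](=O)(=O)[CH2:5]1>>COc1ccccc1[C:7]([C:8](C(F)(F)F)=[CH2:3])=[CH2:5].O=[S:6]=O`

Each of the two reactions drawn here, read from left to right, is a cheletropic loss of sulfur dioxide from a 3-sulfolene to a diene.

What stays the same in the methoxycarbonyl member and the 2-methoxyphenyl member is the five-membered ring of four carbons and one sulfur, with two oxygens doubly bonded to the sulfur and one carbon-carbon double bond in the ring. In the labelled drawing, S6 is bonded to the methylene carbons C3 and C5, C3 is bonded to C8, C5 is bonded to C7, and C7 and C8 are the two ends of the ring double bond. C8 bears a trifluoromethyl group in both members. Both reactions break the same two bonds, C3-S6 and C5-S6, and the drawing shows no new bond to a new partner. In the same step, C3-C8 rises to a double bond, C7-C5 rises to a double bond, and C8-C7 drops to a single bond. The one group that is changed stands on C7: the methoxycarbonyl member has an ester group there, joined through its carbonyl carbon, and the 2-methoxyphenyl member has a benzene ring, joined through a ring carbon, with a methoxy group on the neighbouring ring position. C7 itself keeps both of its ring neighbours and is bonded directly to C5, one of the two carbons that loses its bond to S6. C3, the other such carbon, is reached from C7 through C8. The products are sulfur dioxide, from S6 and its two oxygens, and in each member a diene with the chain C3, C8, C7, C5 and methylene ends at C3 and C5.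

One set of geometries, from the gas phase, serves both media; two barriers that lie 1.0 kcal/mol or less apart count as too close to call; the kind of energy and the level stay the same throughout: electronic energy, at B3LYP-D3(BJ)/def2-SVP; both members' barriers are counted from the reactant at its lowest located minimum.

The methoxycarbonyl member's barrier stands at 19.7 kcal/mol and the 2-methoxyphenyl member's at 20.9 kcal/mol in the gas phase; between the two lies a gap of 1.2 kcal/mol, the methoxycarbonyl member being the lower.

In a conductor-like polarizable continuum model of toluene the barrier is 20.6 kcal/mol for the methoxycarbonyl member and 22.3 kcal/mol for the 2-methoxyphenyl member: the methoxycarbonyl member has the lower one, by 1.7 kcal/mol.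

From the gas phase to the conductor-like model of toluene the methoxycarbonyl member's barrier moves by +0.9 kcal/mol and the 2-methoxyphenyl member's by +1.4 kcal/mol; the 2-methoxyphenyl member's barrier less the methoxycarbonyl member's makes a gap of +1.2 kcal/mol before the change and of +1.7 kcal/mol after, a move of 0.5 kcal/mol.

For the 397 pairs counted in this class, which 293 reactions make up, the sizes of the moves have these medians: 0.6 kcal/mol for a barrier, 0.4 kcal/mol for a gap; for eight of ten gaps the move is 0.8 kcal/mol or less; 225 of the pairs have a gap that is called in the gas phase: in the conductor-like model of toluene the order is kept in 197 of these, turned round in none and too close to call in 28; the count holds this pair too.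

If a further pair of this class is in question, the estimate of the gap in the conductor-like model of toluene is the gap in the gas phase, to within 0.8 kcal/mol in eight cases of ten; a single barrier moves further, though by less than twice as much: 0.6 kcal/mol in the median against 0.4 kcal/mol; these numbers are on the change of medium alone, not on how true the continuum model is.

Here the gap moves by 0.5 kcal/mol and so lies within the 0.8 kcal/mol that eight of ten keep; the methoxycarbonyl member has the lower barrier in the gas phase and in the conductor-like model of toluene alike: the order holds.

How often such an estimate holds was counted on some computed cases of the class; for further cases it may hold less often.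

Outside that comparison, on the same geometries, the more reliable ωB97M-V/def2-TZVP gives gas-phase barriers of 33.2 kcal/mol for the methoxycarbonyl member and 35.6 kcal/mol for the 2-methoxyphenyl member.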